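`c1ccc([C:8]#[N+:3][S-:9])cc1.CC(C)C[C:1]#[CH:6]`

Which groups sit on the reacting atoms? Read them off the drawing with me, and you will have the whole cast before any number appears. One partner is a chain of three atoms, C8, N3 and S9. C8 carries a phenyl ring and is joined to N3 by a triple bond. N3 bears a formal positive charge and is joined to S9, which bears a formal negative charge and has no other group on it. So you have a phenyl group at the carbon end of the chain and a bare sulfur at the other end.

The other partner has a triple bond between C1 and C6. C1 carries an isobutyl group, attached through its methylene carbon, and C6 carries a single hydrogen.

Written out, the reaction is `c1ccc([C:8]#[N+:3][S-:9])cc1.CC(C)C[C:1]#[CH:6]>>CC(C)C[c:1]1[c:8](-c2ccccc2)[n:3][s:9][cH:6]1`.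

As drawn, from left to right, this step is a 1,3-dipolar cycloaddition of a nitrile sulfide to an alkyne.

What must change when you compare the two sides? Two bonds form, C8-C1 and S9-C6. The carbon with the phenyl group becomes joined to the carbon with the isobutyl group, and the sulfur becomes joined to the carbon with the hydrogen. The product as drawn holds a five-membered ring. Each group stays on its own atom: the phenyl group on C8, the isobutyl group on C1, the hydrogen on C6. C8-N3 and C1-C6 are drawn as triple bonds in the partners, and in the product both are bonds of the ring.

That settles what the drawing can tell you, and the rest has to come from the calculation. You need two conventions for it. Charges are IAO charges and bond orders are Wiberg bond orders in the IAO basis. For the numbers to come, energies are given in electronic energy at B3LYP-D3(BJ)/def2-SVP in the gas phase and a barrier is counted from the complex of the two partners, unless something else is named.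

Where does the transition state lie?

The transition state lies at 25% of the stretch of the path in which the bonds change.

Follow the calculation to that point and look at C8-C1 and S9-C6. 25% of the way along the stretch of the path in which the bonds change, the electronic energy at B3LYP-D3(BJ)/def2-SVP in the gas phase lies 17.1 kcal/mol above the complex of the two partners; C8-C1 measures 2.34 Å (bond order 0.23), S9-C6 measures 2.64 Å (0.27).

How high is the barrier, then? The calculation puts it at a 17.1 kcal/mol barrier above the complex of the two partners, in electronic energy at B3LYP-D3(BJ)/def2-SVP in the gas phase, and beside it stands a 19.5 kcal/mol barrier above the complex of the two partners, in electronic energy at ωB97M-V/def2-TZVP//B3LYP-D3(BJ)/def2-SVP in the gas phase.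

And how far have the bond changes come at the transition state? Judged by how far the bond changes have come at the transition state, 21% on average (under 40% early, over 60% late), the transition state is early; the per cent of the stretch says where it lies on the way, which is another measure.

Along the path the bonds change in one stage.

Now move on along the path and look again at C8-C1 and S9-C6. 99% of the way along the stretch of the path in which the bonds change, the electronic energy at B3LYP-D3(BJ)/def2-SVP in the gas phase lies 57.4 kcal/mol below the complex of the two partners; C8-C1 measures 1.48 Å (bond order 1.16), S9-C6 measures 1.87 Å (1.12).

From the point at 99% of that stretch the energy has 11.1 kcal/mol yet to fall to the minimum at the product end of the path.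

In the calculation, the whole step has a -68.5 kcal/mol reaction energy between the minima at the two ends of the path, in electronic energy at B3LYP-D3(BJ)/def2-SVP in the gas phase. On the same geometries the more reliable ωB97M-V/def2-TZVP gives this step a reaction energy of -76.8 kcal/mol.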